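`COC(=O)c1ccc([N:3]([SiH3:6])[C:8](C)=[O:1])cc1`

Si6-O1 has to be made and Si6-N3 has to be broken in `COC(=O)c1ccc([N:3]([SiH3:6])[C:8](C)=[O:1])cc1>>COC(=O)c1ccc(/[N:3]=[C:8](\C)[O:1][SiH3:6])cc1`. The step drawn here, read from left to right, is a 1,3-shift of a silyl group from nitrogen to oxygen.

What is the starting molecule? It has a benzene ring of six carbons with two substituents on opposite ring positions. One is a methyl ester group, with its carbonyl carbon joined directly to the ring. The other is the nitrogen N3, so the ester group lies at a distance from the atoms that react.

What sits at N3? This nitrogen has three groups and no hydrogen: the ring, the silyl group through Si6, and the acetyl group through C8. Si6 carries three hydrogens beside its bond to N3. C8 carries a methyl group, its single bond to N3 and its double bond to O1.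

Which atoms take part? There are four of them: Si6, N3, C8 and O1. N3, C8 and O1 form a chain of three atoms, and Si6 stands on the N3 end of it. In the product Si6 stands on the O1 end. The methyl group on C8, the ring and the ester group appear unchanged on the two sides of the reaction.

What is new in the product? Si6-O1 is a new bond, N3-C8 rises to a double bond and C8-O1 drops to a single bond. N3 now bears the ring and C8, with no silicon, and O1 bears C8 and the silyl group.

Electronic energies in the gas phase, barriers from the reactant at its lowest located minimum; both levels on geometries from B3LYP-D3(BJ)/def2-SVP.

-0.6 kcal/mol: by so much this step's barrier moves from M06-2X/def2-TZVP, 10.9 kcal/mol, to ωB97M-V/def2-TZVP, 10.3 kcal/mol. Among the 92 steps of its class computed alike the median move is -1.3 kcal/mol; between -1.7 kcal/mol and -0.8 kcal/mol lie eight of ten: this step lies over the upper end of that span. The barrier at M06-2X/def2-TZVP with the class's median added came within 0.5 kcal/mol of the barrier at ωB97M-V/def2-TZVP in eight of ten or more of these steps: allow for as much on a next step of the class. On this step itself 10.9 kcal/mol with the median added gives 9.6 kcal/mol, 0.7 kcal/mol from the 10.3 kcal/mol at ωB97M-V/def2-TZVP: outside that allowance; without the median added the miss is 0.6 kcal/mol; this step is one of the 92 steps counted.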